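Reaction for these notes: `COC(OC)[C:8](=[CH:10]/[CH:4]=[CH2:3])/[CH:11]=[CH:1]\[CH3:7]>>COC(OC)[C:8](/[CH:10]=[CH:4]\[CH3:3])=[CH:11]/[CH:1]=[CH2:7]`.

The forecaster pictured a hydrogen travelling across a conjugated triene from one end to the other. The step drawn here, read from left to right, is a [1,7]-sigmatropic hydrogen shift.

Reading the drawing: H7 sits on the methyl carbon C7, and C7 is joined to C1. The chain then runs through C11, C8, C10 and C4 to C3, which makes seven carbons from C7 to C3. H7-C7 breaks and H7-C3 forms. C7-C1 rises to a double bond, C1-C11 drops to a single bond, C11-C8 rises to a double bond, C8-C10 drops to a single bond, C10-C4 rises to a double bond, and C4-C3 drops to a single bond. C8 also carries a carbon with two methoxy groups. The compound on the right is the compound on the left, with the two ends exchanged.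

The forecaster reasoned that the hydrogen had to cross from one face of the chain to the other. It reasoned that the triene would have to coil into a helix to bring C7 and C3 close, and that the twist would cost some conjugation. The forecaster judged that helix attainable. The forecaster assumed that the group on C8 would leave the barrier roughly where a plain helical triene would put it. The forecaster thought the cyclic electron array around the moving hydrogen a comfortable one. For the height, one would expect a barrier clearly under a simple bond dissociation and well above a low conformational barrier. The forecaster reasoned that the two sides were the same compound, so the saddle point should lie midway. The breaking and forming bonds should come out nearly equal in length. Each should be stretched beyond a normal carbon-hydrogen bond and should stay short of a nonbonded contact.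

Now the energies. Energies are given in electronic energy at ωB97M-V/def2-TZVP//B3LYP-D3(BJ)/def2-SVP in the gas phase, unless something else is named, and a barrier is counted from the reactant at its lowest located minimum. Across the whole step the calculation gives a 0.0 kcal/mol reaction energy in electronic energy between the separate, relaxed molecules of the two sides at ωB97M-V/def2-TZVP//B3LYP-D3(BJ)/def2-SVP in the gas phase. The climb to the saddle point comes out as a barrier of 27.7 kcal/mol in electronic energy above the reactant at its lowest located minimum at ωB97M-V/def2-TZVP//B3LYP-D3(BJ)/def2-SVP in the gas phase. The blind forecast of 25.0 kcal/mol for the barrier in electronic energy above the reactant at its lowest located minimum at ωB97M-V/def2-TZVP//B3LYP-D3(BJ)/def2-SVP in the gas phase was 2.7 kcal/mol too low.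

Next, the geometry around the moving hydrogen. The optimised reactant end has an H7-C7 distance of 1.11 Å at the reactant end of the path, and the saddle point has an H7-C7 distance of 1.36 Å at the transition state. The forecast of 1.42 Å for H7-C7 was 0.06 Å too long, which counts as a hit. On the other side, the path ends with an H7-C3 distance of 1.11 Å at the product end of the path, and the saddle point has an H7-C3 distance of 1.38 Å at the transition state. The forecast of 1.42 Å for H7-C3 was 0.04 Å too long, which counts as a hit. H7-C3 at the transition state, 1.38 Å, and H7-C7, 1.36 Å, are about the same.

Now the electronic side of the saddle point. Charges are IAO charges and bond orders are Wiberg bond orders in the IAO basis, at B3LYP-D3(BJ)/def2-SVP. The moving hydrogen is held by a bond order of 0.46 for H7-C7 at the transition state and a bond order of 0.44 for H7-C3. Along the chain, the calculation has a bond order of 1.36 for C7-C1, a bond order of 1.45 for C1-C11 and a bond order of 1.40 for C11-C8. The remaining chain bonds stand at a bond order of 1.38 for C8-C10, a bond order of 1.46 for C10-C4 and a bond order of 1.37 for C4-C3.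

On charges, the carbon that gives up the hydrogen carries -0.39 e on C7 at the reactant end of the path and -0.33 e on C7 at the transition state. The receiving carbon carries -0.28 e on C3 at the reactant end of the path and -0.33 e on C3 at the transition state. The hydrogen itself carries 0.14 e on H7 at the reactant end of the path and 0.16 e on H7 at the transition state.

How far have the two bonds to H7 come? H7-C7 has covered 51% of the way to its product bond order. H7-C3 has covered 47% of the way to its product bond order. On average the two forming and breaking bonds stand at 49% of their change in bond order. At the transition state, H7-C7 and H7-C3 are about equally far along. The saddle point has a synchronicity of 0.96 at the transition state. The path runs in one stage. The blind forecast that the transition state would be central holds: the saddle point is central.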